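Here is your molecule: `CCO[C:6](=O)[C@@H:2]1[CH2:5][N:3]([CH2:7]CC(=O)N2C(=O)CCC23CCCCC3)[CH2:1][CH2:4][CH2:8]1` Start at the far end, at the cyclohexane ring. Its spiro carbon also belongs to an N-acyl lactam, and you can walk on from there through the imide nitrogen to a carbonyl group, then a methylene group, then C7. C7 is bonded to N3, and N3 sits in the ring C2-C5-N3-C1-C4-C8, which C8 closes by its bond to C2. C2 carries C6, the carbonyl carbon of an ethyl ester. What does this ring do? The step is a piperidine ring leaving its chair. How does it stand at the outset? In the chair, C6 on C2 is equatorial and C7 on N3 is equatorial. The origin of both geometries and energies is OrbMol v2, which is a neural network potential.

The forecaster began from the familiar cost of taking a carbocyclic ring out of its chair, first up to the half-chair-like barrier and then down to the twist-boat. Swapping a carbon for nitrogen shortened the bonds there and removed an axial hydrogen, and the soft, easily flattened pyramid at N3 made torsional strain around it slightly cheaper, so the forecaster trimmed the barrier a little and left the twist-boat energy almost unchanged. Neither ring substituent offered any strain relief on leaving the chair, the forecaster reasoned. The two groups sat on either side of C5, and in a twist-boat both could stay pseudo-equatorial and point outward, but the imperfect fit suggested a small penalty. The ester was free to rotate and follow the ring without clashing. The long chain with its bulky spiro imide was judged a spectator, far from the ring, though gas-phase folding toward the ester might offset the penalty a little if the end form folded better. On that reasoning the forecaster committed to a barrier just under the carbocyclic figure and an end form about as far up as in the carbocycle.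

Now for the calculation. Where does the ring end up? From the chair the ring passes to a twist-boat. The potential stands in for ωB97M-V in def2-TZVPD. How deep is the pucker along the way? In the chair the total pucker of the ring is 0.58 Å, at the saddle point 0.59 Å, in the twist-boat 0.79 Å. And what about the nitrogen? The total of the bond angles around N3 is about 335° in the chair, 332° in the transition structure and about 335° in the twist-boat.

Turn now to the energies. Numbers mean gas-phase electronic energy, counted from the starting form. On this path the ring crosses a barrier of 9.4 kcal/mol. The path began from one starting conformer. Where does the path finish? The end lies 5.1 kcal/mol above the start. The twist-boat then faces 4.3 kcal/mol for the reverse step.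

How did the forecast fare? On the barrier the forecaster named 10.0 kcal/mol, which is 0.6 kcal/mol too high. The guess for the end minus the start, 5.5 kcal/mol, turned out 0.4 kcal/mol too high. Other ways out of this chair, and the other chair, were not computed.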